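Two bonds have to be made in `C=CC[N+:4](=[CH2:6])[O-:5].COC[C:3]#[CH:9]>>C=CC[N:4]1[CH2:6][CH:9]=[C:3](COC)[O:5]1`, C6-C9 and O5-C3, and none has to be broken outright. Two others change as drawn: C6-N4 drops to a single bond, and C9-C3 drops to a double bond. The nitrone `C=CC[N+:4](=[CH2:6])[O-:5]` brings a three-atom unit, O5, N4 and C6, with a formal plus charge on N4 and a formal minus charge on O5. The alkyne `[CH:9]#[C:3]COC` brings two carbons: C9 is the terminal carbon with its hydrogen, and C3 carries the methoxymethyl group. The ends of the three-atom unit are O5 and C6, and the ends of the two-carbon unit are C3 and C9, so each end finds a partner: O5 goes to C3, the substituted alkyne carbon, and C6 goes to C9, the terminal one. The product `C=CC[N:4]1[CH2:6][CH:9]=[C:3](COC)[O:5]1` has a five-membered ring running N4, C6, C9, C3, O5 and back to N4. The C9-C3 double bond stands in that ring, C6 is a ring methylene, and N4 and O5 stay joined to each other, both formally neutral. N4 still carries the allyl group, whose own double bond appears unchanged on both sides and takes no part in the bond changes as drawn. Both new bonds are made in this one step, and its saddle point is the structure at issue.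

Energies are electronic, at B3LYP-D3(BJ)/def2-SVP; the barrier is counted from the complex of the two partners; each number in a solvent rests on single points at the gas-phase geometries and is set against the gas phase; 0.5 kcal/mol or less counts as about the same. The calculation gives a barrier of 12.2 kcal/mol in the gas phase. The ring of the reacting atoms at this saddle point holds N4, O5, C3, C9 and C6. With the conductor-like model, acetonitrile raises the barrier by 1.4 kcal/mol; toluene raises it by 0.8 kcal/mol. C3 carries the methoxymethyl group and C9 its hydrogen on both sides of the step. With SMD, acetonitrile raises the barrier by 1.2 kcal/mol; toluene raises it by 0.6 kcal/mol. For each solvent the two continuum models, the conductor-like one and SMD, give barriers within 0.5 kcal/mol of each other. The charges are IAO charges. The labelled atoms are N4, O5 and C6 of the nitrone and the alkyne carbons C3 and C9; at them C6-C9 and O5-C3 form, C6-N4 drops to a single bond and C9-C3 drops to a double bond, while N4-O5 is drawn single on both sides. Signs aside, the labelled atoms bear 0.25 e less charge at the transition state than at the reactant end of the path. Take 100 steps computed alike whose labelled atoms bear over 0.10 e less charge, signs aside, at the transition state: acetonitrile in the conductor-like model lowers the barrier in 31 of them, leaves it about the same in 36 and raises it in 33; this step is among the 33 with the higher barrier; in SMD acetonitrile raises this step's barrier.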